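Let us start with what stands on the board. The diene `[CH2:5]=[CH:6]/[CH:9]=[CH:2]/OC` carries a methoxy group on its end carbon C2, while the other end, C5, is a plain methylene. The alkene `[CH2:4]=[CH:1][N+](=O)[O-]` carries a nitro group on C1, and C4 is again a plain methylene. Two new bonds close a ring of six atoms: C5-C4 forms and C2-C1 forms. Inside the diene, C6-C9 rises to a double bond, and C5-C6 and C9-C2 each drop to a single bond, as does C4-C1 in the alkene. In the product `CO[C@@H]1C=CCC[C@@H]1[N+](=O)[O-]` the methoxy carbon and the nitro carbon are neighbours, and the transition state is endo.

What would one expect from the structures alone? The forecaster reasoned that the methoxy group pushes electrons into the diene and that the nitro group pulls them out of the alkene. It reasoned that two partners so well suited to each other should meet a barrier below that of an unsubstituted pair. For the reaction energy, the forecaster argued that two pi bonds are traded for two sigma bonds. It expected the energy released to be trimmed somewhat, since both groups should give up conjugation with their double bonds.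

Now we need energies, and a convention: what follows is electronic energy at ωB97M-V/def2-TZVP on geometries from B3LYP-D3(BJ)/def2-SVP in the gas phase wherever nothing else is named, with each barrier counted from the separated molecules. For the climb to the saddle point the calculation gives a barrier of 11.8 kcal/mol in electronic energy above the separated molecules at ωB97M-V/def2-TZVP//B3LYP-D3(BJ)/def2-SVP in the gas phase. On the barrier, the blind forecast of 12.0 kcal/mol for the barrier in electronic energy above the separated molecules at ωB97M-V/def2-TZVP//B3LYP-D3(BJ)/def2-SVP in the gas phase came out 0.2 kcal/mol too high, which counts as a hit. Across the whole step the calculation gives a reaction energy of -45.5 kcal/mol in electronic energy between the separate, relaxed molecules of the two sides at ωB97M-V/def2-TZVP//B3LYP-D3(BJ)/def2-SVP in the gas phase. On that quantity, the blind forecast of -40.0 kcal/mol for the reaction energy in electronic energy between the separate, relaxed molecules of the two sides at ωB97M-V/def2-TZVP//B3LYP-D3(BJ)/def2-SVP in the gas phase came out 5.5 kcal/mol too high.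

The same saddle point can be quoted in other kinds of energy, so we walk through them. With vibrations in their ground state, going from electronic energy to electronic energy with zero-point energy raises the barrier by 2.2 kcal/mol. For the thermal step, going from electronic energy to enthalpy raises the barrier by 1.2 kcal/mol. Then comes the free energy, where the calculation gives a barrier of 27.6 kcal/mol in free energy (harmonic, 1 atm) above the separated molecules at ωB97M-V/def2-TZVP//B3LYP-D3(BJ)/def2-SVP in the gas phase. With the low modes treated differently we get a barrier of 27.9 kcal/mol in free energy (low modes after Grimme, 1 atm) above the separated molecules at ωB97M-V/def2-TZVP//B3LYP-D3(BJ)/def2-SVP in the gas phase. The standard state of a free energy for dissolved species is a fixed concentration of one mole per litre, in place of a fixed gas pressure. On that footing the calculation gives a barrier of 25.7 kcal/mol in free energy (harmonic, 1 M) above the separated molecules at ωB97M-V/def2-TZVP//B3LYP-D3(BJ)/def2-SVP in the gas phase.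

Last question: from where do we count? The two partners can form a complex, and from there the calculation gives a barrier of 14.3 kcal/mol in electronic energy above the complex of the two partners at ωB97M-V/def2-TZVP//B3LYP-D3(BJ)/def2-SVP in the gas phase.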